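`O=[N+]([O-])/[CH:7]=[CH:9]\[O:5][CH2:2][CH:4]=[CH2:1]`

Let us begin with the bonds, and with nothing else. One bond has to be made, C7-C1, the new bond between two carbon atoms. One bond has to go, O5-C2, which breaks. Here is the whole change with its labels: `O=[N+]([O-])/[CH:7]=[CH:9]\[O:5][CH2:2][CH:4]=[CH2:1]>>O=[N+]([O-])[C@@H:7]([CH2:1][CH:4]=[CH2:2])[CH:9]=[O:5]`.

Read the reactant `O=[N+]([O-])/[CH:7]=[CH:9]\[O:5][CH2:2][CH:4]=[CH2:1]` with me. O5 is the oxygen in the middle of the chain. On one side it holds C2, a methylene group, which carries on to C4 and then to the terminal methylene C1. On the other side it holds C9, which is doubly bonded to C7, and C7 bears the nitro group. Now read the product `O=[N+]([O-])[C@@H:7]([CH2:1][CH:4]=[CH2:2])[CH:9]=[O:5]`. C7 still bears the nitro group, but it is now joined to C1, and C9 with O5 has become an aldehyde group.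

What about the bonds in between? C9-O5 rises to a double bond. C2-C4 rises to a double bond. C7-C9 drops to a single bond, and C4-C1 drops to a single bond. Count the atoms that take part: C1, C4, C2, O5, C9 and C7. At the transition state these reacting atoms form a ring of six atoms, and its shape in the calculation is a chair.

So what is open? Where on the path does the transition state lie? How high is the barrier? And do the making and the breaking go together, or one after the other? We leave all three open and walk the path from the reactant end.

Two conventions before any number. For the energies, the level is B3LYP-D3(BJ)/def2-SVP in the gas phase and the energies are given in electronic energy, unless something else is named; a barrier is counted from the minimum at the reactant end of the path. For the bonds, by bond order is meant the Wiberg bond order in the IAO basis, by charge the IAO charge.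

Now look near the start of the stretch, and keep your eye on two things: the gap between C7 and C1, and the bond from O5 to C2. There, 4% into the stretch of the path in which the bonds change, the electronic energy at B3LYP-D3(BJ)/def2-SVP in the gas phase stands at 12.8 kcal/mol above the minimum at the reactant end of the path; C7-C1 is 2.72 Å long (bond order 0.04), O5-C2 is 1.51 Å long (0.83).

Where is the top? In the calculation, the transition state comes at 42% of the stretch of the path in which the bonds change. How high is it? The path's own top stands for a barrier of 25.6 kcal/mol in electronic energy above the minimum at the reactant end of the path at B3LYP-D3(BJ)/def2-SVP in the gas phase. Energies recomputed on the same geometries yield a barrier of 31.3 kcal/mol in electronic energy above the minimum at the reactant end of the path at ωB97M-V/def2-TZVP//B3LYP-D3(BJ)/def2-SVP in the gas phase.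

Next, go past the top to the product side and put the same two questions to the molecule. How long is the contact between C7 and C1 there, and what is left between O5 and C2? On that side, 76% into the stretch of the path in which the bonds change, the electronic energy at B3LYP-D3(BJ)/def2-SVP in the gas phase stands at 13.2 kcal/mol above the minimum at the reactant end of the path; C7-C1 is 1.93 Å long (bond order 0.70), O5-C2 is 2.29 Å long (0.10). Set these lengths and bond orders beside those of the point near the start, and see for yourself what has happened to each bond.

That leaves the question of sequence. Is there an order between the two events? As for that, along the path C7-C1 lags behind O5-C2.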